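Bromine on one partner and a cyclopropyl group on the other are the two substituents that stand on or beside the reacting atoms in `Br[c:2]1[cH:5][cH:7]o[cH:4]1.C1CC1[CH:6]=[O:8]>>Br[C:2]1=[CH:5][C@@H:7]2O[C@H:4]1[O:8][C@@H:6]2C1CC1`. As drawn, from left to right, this step is a hetero-Diels-Alder reaction of a diene with a heterodienophile. The diene `Br[c:2]1[cH:5][cH:7]o[cH:4]1` is a furan, a five-membered ring of four carbons and one oxygen. The two carbons bonded to the ring oxygen, C4 and C7, each carry one hydrogen, and they are the ends of the diene. Bromine stands on C2, an interior carbon of the diene and the direct neighbour of C4. The other interior carbon, C5, carries a hydrogen and links C2 to C7. The partner `[O:8]=[CH:6]C1CC1` is an aldehyde: C6 bears a hydrogen and a cyclopropyl group and is double-bonded to O8. The three-membered ring is attached directly to C6, and none of its bonds appears among those that change. Two bonds form in this step. C7-C6 joins one end of the diene to the carbonyl carbon, and C4-O8 joins the other end, the neighbour of the bromine-bearing carbon, to the carbonyl oxygen. C7-C5, C2-C4 and C6-O8 each drop to a single bond, and C5-C2 rises to a double bond. The transition state is endo, and at this saddle point the reacting atoms form a ring of six atoms. New in `Br[C:2]1=[CH:5][C@@H:7]2O[C@H:4]1[O:8][C@@H:6]2C1CC1` is a bicyclic skeleton: the furan oxygen now bridges C4 and C7, C4 also bears O8, C6 bears O8 and C7 with its cyclopropyl group, and bromine stands on the alkene carbon C2. Counted from the separated molecules: electronic energies, gas phase, geometries from B3LYP-D3(BJ)/def2-SVP throughout. Between B3LYP-D3(BJ)/def2-SVP and B3LYP-D3(BJ)/def2-TZVP this step's barrier moves by +2.6 kcal/mol: from 27.2 kcal/mol to 29.8 kcal/mol. Over 638 steps of the class, computed alike, that change has a median of +3.9 kcal/mol; its middle eight tenths run from +3.0 kcal/mol to +4.9 kcal/mol: this step lies under the lower end of that span. Add the class's median to a barrier at B3LYP-D3(BJ)/def2-SVP: in eight of ten or more of these steps the sum lay within 1.0 kcal/mol of the barrier at B3LYP-D3(BJ)/def2-TZVP; on a next step of the class allow for as much. This step's own sum, 31.1 kcal/mol, misses its barrier at B3LYP-D3(BJ)/def2-TZVP by 1.3 kcal/mol: more than the allowance.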